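Which bonds must be made and broken in the step `FC(F)[C:4]#[N+:3][S-:8].C/[CH:7]=[N:9]/c1ccc(F)cc1>>C[C@H:7]1[S:8][N:3]=[C:4](C(F)F)[N:9]1c1ccc(F)cc1`, and where does this step stand in its class?

The step drawn here, read from left to right, is a 1,3-dipolar cycloaddition of a nitrile sulfide to an imine.

Two bonds form: C4-N9 forms between the nitrile carbon and the imine nitrogen, and S8-C7 forms between the sulfur and the imine carbon. No bond is broken outright. C4-N3, drawn as a triple bond on the left, is drawn as a double bond on the right, and N9-C7 drops to a single bond.

On the left stand two molecules. The nitrile sulfide is an open chain of three reacting atoms, C4, N3 and S8. C4 carries a difluoromethyl group, N3 carries a formal positive charge, and S8 is a terminal atom with a formal negative charge. In the imine, C7 carries a methyl group and one hydrogen, and N9 carries a phenyl ring with a fluorine para to the nitrogen.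

On the right stands one neutral molecule with no formal charges, built on a five-membered ring of S8, N3, C4, N9 and C7. N9 is bonded to three atoms: C4, C7 and the ipso carbon of its aryl ring. S8 is bonded to two atoms, N3 and C7. C7 has four different substituents, namely S8, N9, the methyl group and the hydrogen, and it is drawn as a stereocentre with one defined configuration.

All energies are electronic energies in the gas phase; one set of geometries, optimised at B3LYP-D3(BJ)/def2-SVP, serves both levels; reaction energies are differences between the separate, relaxed molecules of the two sides.

The reaction energy of this step is -47.7 kcal/mol at B3LYP-D3(BJ)/def2-SVP, -42.3 kcal/mol at B3LYP-D3(BJ)/def2-TZVP: a shift of +5.4 kcal/mol.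

Among the 69 steps counted for this class, the median shift is +5.1 kcal/mol, with eight of ten between +3.6 kcal/mol and +6.6 kcal/mol; this step is among those counted and lies inside that span.

On a further step of the class, add 5.1 kcal/mol to its reaction energy at B3LYP-D3(BJ)/def2-SVP to estimate the one at B3LYP-D3(BJ)/def2-TZVP, give or take 1.5 kcal/mol (how far the span above reaches from its median); that margin is on the change of level alone.

For this step the rule yields -47.7 kcal/mol plus 5.1 kcal/mol, that is -42.6 kcal/mol; at B3LYP-D3(BJ)/def2-TZVP the calculation gives -42.3 kcal/mol; 0.3 kcal/mol apart, inside the margin. On the same geometries the more reliable ωB97M-V/def2-TZVP gives this step a reaction energy of -53.6 kcal/mol.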